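Start with the two drawings. Each reaction joins the same partner, `C[N:9]=[O:6]`, to a diene: `[CH2:4]=[CH:2]/[CH:7]=[CH:8]/SCC` in the ethylthio member and `[CH2:8]=[CH:7][CH:2]=[CH2:4]` in the hydrogen member. The one difference is the group on C8, an ethylthio group in one member and a hydrogen in the other. C8 is itself a reacting atom, the end of the diene that meets N9, and N9 carries a methyl group. Two bonds form: C8-N9 at one end and C4-O6 at the other. In the same step N9-O6, C7-C8 and C2-C4 drop to single bonds and C7-C2 rises to a double bond. The reacting atoms make a ring of six atoms at the transition state, and the shape is exo in both members.

From the structures one would expect the lone pairs on sulfur to raise the filled orbital of the diene. That should bring it closer to the empty orbital of the nitrogen-oxygen double bond and strengthen the interaction at the transition state. A substituent on the carbon that must bond to the methyl-bearing nitrogen would cap that gain. The forecaster judged the sulfur effect the stronger of the two, and it expected the ethylthio member to have the lower barrier. The forecaster guessed a width for the gap between the two barriers as well.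

Energies are given in electronic energy at ωB97M-V/def2-TZVP//B3LYP-D3(BJ)/def2-SVP in the gas phase, unless something else is named, and a barrier is counted from the separated molecules. The blind forecast that the ethylthio member would have the lower barrier holds: the barrier in electronic energy above the separated molecules at ωB97M-V/def2-TZVP//B3LYP-D3(BJ)/def2-SVP in the gas phase for the ethylthio member, 20.6 kcal/mol, is lower than that for the hydrogen member, 21.9 kcal/mol. On the size of the gap, the blind forecast of 2.5 kcal/mol for the gap by which the ethylthio member would lie below the other, both barriers taken in electronic energy above the separated molecules at ωB97M-V/def2-TZVP//B3LYP-D3(BJ)/def2-SVP in the gas phase, came out 1.2 kcal/mol too large, which counts as a hit. The barrier in electronic energy above the separated molecules at ωB97M-V/def2-TZVP//B3LYP-D3(BJ)/def2-SVP in the gas phase of the ethylthio member lies 1.3 kcal/mol below that of the hydrogen member. For the method behind the geometries, the barrier in electronic energy above the separated molecules at B3LYP-D3(BJ)/def2-SVP in the gas phase for the hydrogen member, 11.6 kcal/mol, is higher than that for the ethylthio member, 10.5 kcal/mol.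

The transition states come next. The ethylthio group stands on C8. The bond to ask about next is C8-N9, the one that closes on that carbon. C8-N9 at the transition state of the ethylthio member, 2.01 Å, is longer than that bond at the transition state of the hydrogen member, 1.93 Å. At the other end of the diene, C4 carries the same two hydrogens in both members. C4-O6 at the transition state of the hydrogen member, 2.29 Å, is longer than that bond at the transition state of the ethylthio member, 2.08 Å.

To follow the two new bonds by their order, note that bond orders are Wiberg bond orders in the IAO basis, at B3LYP-D3(BJ)/def2-SVP. The mean share of their change in bond order that the two forming bonds have made at the transition state of the hydrogen member, 38%, and that at the transition state of the ethylthio member, 41%, are about the same. How evenly the two bonds form is the next question. The synchronicity at the transition state of the hydrogen member, 0.73, is smaller than that at the transition state of the ethylthio member, 0.93. C8-N9 is further along than C4-O6 at the transition state of the hydrogen member. As for the position along the path, the transition state of the hydrogen member is early, and the transition state of the ethylthio member is central.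

Both products are six-membered rings, `CCS[C@H]1C=CCON1C` for the ethylthio member and `CN1CC=CCO1` for the hydrogen member. The reaction energy in electronic energy between the separate, relaxed molecules of the two sides at ωB97M-V/def2-TZVP//B3LYP-D3(BJ)/def2-SVP in the gas phase for the hydrogen member, -35.2 kcal/mol, and that for the ethylthio member, -34.4 kcal/mol, are about the same.

Does the C8-N9 distance at the transition state go along with the barrier in this pair?

In this pair the lower barrier in electronic energy above the separated molecules at ωB97M-V/def2-TZVP//B3LYP-D3(BJ)/def2-SVP in the gas phase goes with the longer C8-N9 distance at the transition state.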